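Which groups sit on the reacting atoms? The azo compound `C/[N:8]=[N:2]/[CH:9](C)[CH3:5]` carries a methyl group on N8 and an isopropyl group on N2. C9 is the isopropyl carbon bonded to N2; it bears one hydrogen and two methyl groups, and C5 is the carbon of one of these. The step as drawn is `C/[N:8]=[N:2]/[CH:9](C)[CH3:5]>>C/[N:8]=[N+:2](\[CH3:5])[CH-:9]C`.

Sorted by what happens to the bonds, this step stands with steps that start from one molecule, from two public data sets, recomputed alike, in which likewise a carbon-nitrogen bond forms and a carbon-carbon bond breaks. Membership goes by the changing bonds and by which of them share an atom, not by what else the molecule bears; the largest member has 10 non-hydrogen atoms.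

Which bonds change between the labelled atoms? C5 bears three hydrogens, and C9 is its one neighbour among the heavier atoms. The methyl group on C5 passes from carbon to nitrogen: the C9-C5 bond breaks and the C5-N2 bond forms.

What shape do the reacting atoms take at the saddle point? C5, N2 and C9 form a three-membered ring there, and N8 lies outside it.

What is new in the product? The product `C[CH-:9]/[N+:2]([CH3:5])=[N:8]/C` is an isomer of the azo compound. N2 now bears the methyl group of C5 as well as C9 and N8, and it carries a formal positive charge. C9 now bears one hydrogen, one methyl group and a formal negative charge, and it has N2 as its other neighbour. The two charges stand on adjacent atoms, and the reactant has none.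

Both barriers are electronic energies in the gas phase, counted from the minimum at the reactant end of the path, on geometries from B3LYP-D3(BJ)/def2-SVP.

From B3LYP/def2-SVP to B3LYP-D3(BJ)/def2-SVP this step's barrier goes from 73.6 kcal/mol to 73.3 kcal/mol: by -0.3 kcal/mol. For that change the class's median is -0.3 kcal/mol over 297 steps computed alike; eight of ten lie between -1.0 kcal/mol and +0.4 kcal/mol; this step lies inside that span. The class's median move is small, -0.3 kcal/mol, so it is the allowance that counts; the barrier at B3LYP-D3(BJ)/def2-SVP of a next step computed alike is estimated by its barrier at B3LYP/def2-SVP with the class's median added, give or take 0.7 kcal/mol: it held in eight of ten or more of these steps. With nothing added this step's barriers at B3LYP/def2-SVP and at B3LYP-D3(BJ)/def2-SVP lie 0.3 kcal/mol apart; the class's median added gives a sum of 73.3 kcal/mol, 0.0 kcal/mol away: within the allowance. This step is itself among the 297 steps counted.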